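Which bonds have to be made and broken in `CC(C)(C)OC(=O)[C@H:8]([C:3]#[CH:1])[O:6][S:7]C>>CC(C)(C)OC(=O)[CH:8]=[C:3]=[CH:1][S@@:7](C)=[O:6]`, and what stands at the reacting atoms on each side? The step drawn here, read from left to right, is a [2,3]-sigmatropic rearrangement of a propargylic sulfenate to an allenyl sulfoxide. C1-S7 has to be made and C8-O6 has to be broken. On the left stands the sulfenate. C8 is a stereocentre that carries one hydrogen, the carbonyl carbon of the tert-butyl ester, the alkyne carbon C3 and the oxygen O6. O6 is joined by a single bond to the sulfur S7, whose other partner is a methyl group. C3 is joined by a triple bond to C1, the alkyne end, which bears one hydrogen. On the right stands the sulfoxide, where the new bond C1-S7 joins the sulfur to one end of an allene. C1-C3 is a double bond on this side, and C3-C8 rises to a double bond, giving C3 two double bonds and no hydrogen. The ester group and one hydrogen stand on C8 at the other end of the allene. O6-S7 rises to a double bond. S7 carries O6, the methyl group and C1, and it is the stereocentre drawn on this side. Electronic energies in the gas phase are used throughout; a reaction energy is the difference between the reactant and the product, each at its lowest located minimum; the geometries come from B3LYP-D3(BJ)/def2-SVP and stay the same at both levels. This step's reaction energy is -3.8 kcal/mol at M06-2X/def2-TZVP and -6.5 kcal/mol at ωB97M-V/def2-TZVP; that is a shift of -2.7 kcal/mol. Among the 138 steps counted for this class, the shift has its median at -2.6 kcal/mol; -3.4 kcal/mol to -1.9 kcal/mol holds eight of ten; this step, one of those counted, lies inside that span. As to a further step of the class, the class's rule gives that step's reaction energy at ωB97M-V/def2-TZVP as the one at M06-2X/def2-TZVP less 2.6 kcal/mol, usually to within 0.8 kcal/mol, as far as that span reaches from the median; such a margin covers the move from one level to the other and says nothing of the error left at the second. For this step the rule yields -3.8 kcal/mol less 2.6 kcal/mol, that is -6.4 kcal/mol, where ωB97M-V/def2-TZVP gives -6.5 kcal/mol; the difference, 0.1 kcal/mol, is inside the margin; without the median shift the two values lie 2.7 kcal/mol apart.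

How often such an estimate holds was counted on some computed cases of the class; for further cases it may hold less often.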